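Start with the groups you can read straight off the drawing, here in the reaction as written: `[H]/[N:1]=[CH:2]/C.C[CH:4]([OH:3])[CH:5](C)N>>C[CH:4]=[O:3].C[CH:2]([NH2:1])[CH:5](C)N`. Steps of two public data sets, computed anew, with the same pattern of forming, breaking and order-changing bonds between the same elements make up its class. What sits at the reacting atoms? On the left you have two molecules. One is an imine: N1 carries one hydrogen and is double-bonded to C2, and C2 carries one hydrogen and a methyl group. The other is an amino alcohol with a chain of four carbons. Its C4 carries a methyl group, a hydrogen and the hydroxyl group, which is O3 with its hydrogen H3. Its C5, joined to C4, carries a methyl group, a hydrogen and an amino group.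

Which bonds change? Look at the alcohol side of the drawing: C5-C4 breaks, and H3-O3 breaks. Now look at the imine side: C2-C5 forms, and N1-H3 forms. That makes two bonds broken and two bonds formed. Two further bonds change their order: C4-O3 rises to a double bond, and C2-N1 drops to a single bond.

How many atoms take part at the saddle point? Six: the reacting atoms N1, C2, C5, C4, O3 and H3 form a ring of six atoms there.

And what do you find on the right? Two new molecules. One is acetaldehyde, whose C4 now bears a double bond to O3. The other is a diamine with a new chain of four carbons, built on the new bond C2-C5, and its N1 is now an amino group that bears the former H3.

The geometries come from B3LYP-D3(BJ)/def2-SVP; the barriers, electronic energies in the gas phase, count from the separated molecules. +1.4 kcal/mol: by so much this step's barrier moves from M06-2X/def2-TZVP, 74.0 kcal/mol, to ωB97M-V/def2-TZVP, 75.4 kcal/mol. Its class, 130 steps computed alike, has a median of +0.6 kcal/mol for that change, with eight of ten from -0.6 kcal/mol to +1.4 kcal/mol: this step lies at the upper edge of that span. What to allow for on a next step of this class computed alike: 1.2 kcal/mol around the barrier at M06-2X/def2-TZVP with the class's median added, as in eight of ten or more of these steps. This step's own sum, 74.6 kcal/mol, misses its barrier at ωB97M-V/def2-TZVP by 0.8 kcal/mol: within the allowance; without the median added the miss is 1.4 kcal/mol; this step is one of the 130 steps counted.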